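Question: how much does the computed barrier of this step differ from one level of theory to another?

In `CC[CH:1]=[C:2]=O` an ethyl group sits on C1, and C2 next to it bears a doubly bonded oxygen. In `CO[CH:5]=[C:9]=O` a methoxy group sits on C5, and C9 next to it bears a doubly bonded oxygen. As drawn, from left to right, this step is a [2+2] cycloaddition of two ketenes to a cyclobutane-1,3-dione. The bonds C1-C9 and C2-C5 form, while C1-C2 and C5-C9 each drop to a single bond. The carbons C1, C2, C5 and C9 close a four-membered ring in `CC[C@H:1]1[C:9](=O)[C@H:5](OC)[C:2]1=O`, with the ethyl group on C1, the methoxy group on C5 and a ring carbonyl group at each of C2 and C9.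

The saddle point of this step and the minima on both sides were optimised at B3LYP-D3(BJ)/def2-SVP, and every other level is a single point on those geometries. How high is the barrier at the geometry's own level? What does each change of level do to it?

Barriers are counted from the separated molecules; unless something else is named they are given in electronic energy, in the gas phase, at B3LYP-D3(BJ)/def2-SVP. Begin with a new basis set alone: in electronic energy in the gas phase, the change from B3LYP-D3(BJ)/def2-SVP to B3LYP-D3(BJ)/def2-TZVP//B3LYP-D3(BJ)/def2-SVP raises the barrier, counted from the separated molecules, by 2.5 kcal/mol. Next, with the basis set of the geometry kept, in electronic energy in the gas phase, the change from B3LYP-D3(BJ)/def2-SVP to PBE0-D3(BJ)/def2-SVP//B3LYP-D3(BJ)/def2-SVP lowers the barrier, counted from the separated molecules, by 1.8 kcal/mol. With functional and basis set both changed, in electronic energy in the gas phase, the change from B3LYP-D3(BJ)/def2-SVP to PBE0-D3(BJ)/def2-TZVP//B3LYP-D3(BJ)/def2-SVP moves the barrier, counted from the separated molecules, by 0.2 kcal/mol, which counts as about the same. Two further levels remain. For the first of them, in electronic energy in the gas phase, the change from B3LYP-D3(BJ)/def2-SVP to M06-2X/6-311+G(d,p)//B3LYP-D3(BJ)/def2-SVP raises the barrier, counted from the separated molecules, by 3.6 kcal/mol. For the second, in electronic energy in the gas phase, the change from B3LYP-D3(BJ)/def2-SVP to ωB97X-D/6-311+G(d,p)//B3LYP-D3(BJ)/def2-SVP raises the barrier, counted from the separated molecules, by 4.1 kcal/mol.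

What, then, are the barriers themselves? The starting point of the comparison is a barrier in electronic energy above the separated molecules at B3LYP-D3(BJ)/def2-SVP in the gas phase that comes to 4.7 kcal/mol. Next in the calculation stands a barrier in electronic energy above the separated molecules at B3LYP-D3(BJ)/def2-TZVP//B3LYP-D3(BJ)/def2-SVP in the gas phase that comes to 7.2 kcal/mol. The third entry is a barrier in electronic energy above the separated molecules at PBE0-D3(BJ)/def2-SVP//B3LYP-D3(BJ)/def2-SVP in the gas phase that comes to 2.9 kcal/mol, and the fourth is a barrier in electronic energy above the separated molecules at PBE0-D3(BJ)/def2-TZVP//B3LYP-D3(BJ)/def2-SVP in the gas phase that comes to 4.5 kcal/mol. The two remaining single points return a barrier in electronic energy above the separated molecules at M06-2X/6-311+G(d,p)//B3LYP-D3(BJ)/def2-SVP in the gas phase that comes to 8.3 kcal/mol and a barrier in electronic energy above the separated molecules at ωB97X-D/6-311+G(d,p)//B3LYP-D3(BJ)/def2-SVP in the gas phase that comes to 8.8 kcal/mol.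

And what lies between the two sides of the step? The calculation begins with a reaction energy of -35.1 kcal/mol in electronic energy between the separate, relaxed molecules of the two sides at B3LYP-D3(BJ)/def2-SVP in the gas phase. Next comes a reaction energy of -28.3 kcal/mol in electronic energy between the separate, relaxed molecules of the two sides at B3LYP-D3(BJ)/def2-TZVP//B3LYP-D3(BJ)/def2-SVP in the gas phase. Then stand a reaction energy of -43.0 kcal/mol in electronic energy between the separate, relaxed molecules of the two sides at PBE0-D3(BJ)/def2-SVP//B3LYP-D3(BJ)/def2-SVP in the gas phase and a reaction energy of -37.4 kcal/mol in electronic energy between the separate, relaxed molecules of the two sides at PBE0-D3(BJ)/def2-TZVP//B3LYP-D3(BJ)/def2-SVP in the gas phase. The two remaining single points return a reaction energy of -33.8 kcal/mol in electronic energy between the separate, relaxed molecules of the two sides at M06-2X/6-311+G(d,p)//B3LYP-D3(BJ)/def2-SVP in the gas phase and a reaction energy of -36.6 kcal/mol in electronic energy between the separate, relaxed molecules of the two sides at ωB97X-D/6-311+G(d,p)//B3LYP-D3(BJ)/def2-SVP in the gas phase.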